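`CC/[CH:3]=[CH:8]/[CH:4]=[CH2:9].N#C[C:2]#[CH:1]>>CC[C@@H:3]1[CH:8]=[CH:4][CH2:9][CH:1]=[C:2]1C#N`

`C[Si](C)(C)/[CH:3]=[CH:8]/[CH:4]=[CH2:9].N#C[C:2]#[CH:1]>>C[Si](C)(C)[C@@H:3]1[CH:8]=[CH:4][CH2:9][CH:1]=[C:2]1C#N`

Each of the two reactions drawn here, read from left to right, is a Diels-Alder reaction with an alkyne as the dienophile.

The single change between the two structures is the group on C3: the ethyl member has an ethyl group there, and the trimethylsilyl member has a trimethylsilyl group, bonded to C3 through its silicon. In each member the diene is the chain C3, C8, C4, C9, with double bonds C8-C3 and C9-C4 joined by the single bond C4-C8. C9 is a methylene end, and C3, at the other end, holds the changed group and one hydrogen. The partner in both is one alkyne: a triple bond C1-C2 with a hydrogen on C1 and a cyano group on C2. Two new bonds form, C9-C1 and C3-C2, and no bond breaks as drawn. C8-C3 and C9-C4 each drop to a single bond, C4-C8 rises to a double bond, and C1-C2 drops from a triple to a double bond. The changed group sits directly on C3, an atom that gains a bond to C2. Each product is a six-membered ring of C3, C8, C4, C9, C1 and C2. In it, C9 is a ring methylene, C3 is a saturated ring carbon holding the ethyl or trimethylsilyl group, and the cyano group stands on the neighbouring ring atom C2.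

The geometries come from B3LYP-D3(BJ)/def2-SVP for both kinds of energy, the harmonic frequencies from the same level; the level B3LYP-D3(BJ)/def2-SVP and the gas phase apply to every barrier here; a gap is called only where it is larger than 1.0 kcal/mol; for either member a barrier is the height above the separated molecules; the free energies are for 298.15 K, each molecule taken as an ideal gas at 1 atm; from two separated molecules a barrier in free energy also counts the free motion that is lost when the two move as one at the saddle point, which the electronic energy leaves out.

The ethyl member's barrier stands at 10.2 kcal/mol and the trimethylsilyl member's at 11.2 kcal/mol in electronic energy; with 1.0 kcal/mol between the two, the barriers are too close to call.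

In free energy the calculation gives 22.4 kcal/mol for the ethyl member and 24.3 kcal/mol for the trimethylsilyl member; the gap is 1.9 kcal/mol, and the lower barrier is the ethyl member's.

From electronic energy to free energy the ethyl member's barrier moves by +12.2 kcal/mol and the trimethylsilyl member's by +13.1 kcal/mol; the gap, the trimethylsilyl member's barrier less the ethyl member's, goes from +1.0 kcal/mol to +1.9 kcal/mol: a move of 0.9 kcal/mol.

Taking the counted pairs of the class together, 215 pairs of 239 reactions, by size, the median move is 12.5 kcal/mol for a barrier and 0.4 kcal/mol for a gap, and eight gaps of ten move by 0.7 kcal/mol or less; of the 138 pairs with a called gap in electronic energy the order is the same in free energy for 126, the other way round for none and too close to call for 12; this pair is one of those counted.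

As for a further pair of this class, the gap in electronic energy stands for the gap in free energy, give or take 0.7 kcal/mol in eight cases of ten; the barriers themselves move at least twice as far: 12.5 kcal/mol in the median against 0.4 kcal/mol; the 0.7 kcal/mol comes from the spread of the gaps' moves and says nothing of the error of the harmonic treatment.

Worked on this pair: a move of 0.9 kcal/mol, beyond the allowance of 0.7 kcal/mol; in electronic energy the two are too close to call; in free energy the ethyl member has the lower barrier.

How often such an estimate holds was counted on some computed cases of the class; for further cases it may hold less often.

On the same geometries the more reliable ωB97M-V/def2-TZVP gives electronic barriers of 18.4 kcal/mol for the ethyl member and 19.4 kcal/mol for the trimethylsilyl member.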